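`COC(=O)[N:7]=[N+:6]=[N-:8].C[Si](C)(C)O[CH:3]=[CH2:9]`

Let us begin with the ring of five atoms in which the bonds change: N7, N6 and N8 of the azide chain, C3 and C9 of the alkene. On the board we write the whole reaction as `COC(=O)[N:7]=[N+:6]=[N-:8].C[Si](C)(C)O[CH:3]=[CH2:9]>>COC(=O)[N:7]1[N:6]=[N:8][C@@H:3](O[Si](C)(C)C)[CH2:9]1`. As drawn, from left to right, this step is a 1,3-dipolar cycloaddition of an azide to an alkene.

Now we walk round that ring. N7 carries the methoxycarbonyl group and is doubly bonded to N6, which bears a formal positive charge. N6 is doubly bonded to N8, the terminal nitrogen, which bears a formal negative charge. C3 holds the oxygen of the trimethylsilyl ether and is doubly bonded to C9, the methylene end. Two bonds form: N7-C9 and N8-C3. The drawn ring closes with N7 joined to the methylene end and N8 joined to the carbon that holds the oxygen. C9-C3 drops to a single bond, and N7-N6 drops to a single bond.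

That is all the drawings tell us, and we now follow the path from the reactant end towards the product end. We fix our terms at the board. As for the energies, what follows is electronic energy at B3LYP-D3(BJ)/def2-SVP in the gas phase, with each barrier counted from the complex of the two partners, wherever nothing else is named. As for the bonds, the bond orders are of Wiberg's kind, in the IAO basis and the charges are IAO charges.

We keep our eyes on two pairs of atoms, N7 with C9 and N8 with C3. Take N7-C9 and N8-C3: once 2% of the stretch of the path in which the bonds change lies behind, the electronic energy at B3LYP-D3(BJ)/def2-SVP in the gas phase has come to 11.5 kcal/mol above the complex of the two partners; N7-C9 measures 2.50 Å (bond order 0.06), N8-C3 measures 2.64 Å (0.05).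

Where on the path does the transition state lie? 45% of the stretch of the path in which the bonds change lies before the transition state. At that place we return to N7-C9 and N8-C3: once 45% of the stretch of the path in which the bonds change lies behind, the electronic energy at B3LYP-D3(BJ)/def2-SVP in the gas phase has come to 21.1 kcal/mol above the complex of the two partners; N7-C9 measures 2.10 Å (bond order 0.35), N8-C3 measures 2.16 Å (0.35). The climb to this saddle point is, in the calculation, a barrier that comes to 21.1 kcal/mol above the complex of the two partners, in electronic energy at B3LYP-D3(BJ)/def2-SVP in the gas phase. Right beside it stands a barrier that comes to 27.4 kcal/mol above the complex of the two partners, in electronic energy at ωB97M-V/def2-TZVP//B3LYP-D3(BJ)/def2-SVP in the gas phase.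

How far have the bond changes come at the transition state? Judged by how far the bond changes have come at the transition state, 36% on average (under 40% early, over 60% late), the transition state is early; the per cent of the stretch says where it lies on the way, which is another measure.

Along the path the bonds change in one stage. Do N7-C9 and N8-C3 change together or one after the other? Along the path N8-C3 and N7-C9 change together.

At 45% of the stretch of the path in which the bonds change, the path is not yet at its end: the energy there lies 43.6 kcal/mol above the minimum at the product end of the path. The calculation gives a reaction energy of -22.5 kcal/mol between the minima at the two ends of the path, in electronic energy at B3LYP-D3(BJ)/def2-SVP in the gas phase.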